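`CC(=O)[C:9](C)=[N+:4]=[N-:3].C1COC([C:1]#[CH:6])O1`

Two bonds have to be made, C9-C1 and N3-C6, and the step on the board is `CC(=O)[C:9](C)=[N+:4]=[N-:3].C1COC([C:1]#[CH:6])O1>>CC(=O)[C@:9]1(C)[N:4]=[N:3][CH:6]=[C:1]1C1OCCO1`. As drawn, from left to right, this step is a 1,3-dipolar cycloaddition of a diazo compound to an alkyne.

Let us read the left-hand side slowly. In the diazo compound `CC(=O)[C:9](C)=[N+:4]=[N-:3]`, C9 carries a methyl group and an acetyl group, and it is doubly bonded to N4. N4 bears the formal plus charge and N3, at the end of the chain, bears the formal minus charge. In the alkyne `[CH:6]#[C:1]C1OCCO1`, C1 carries the dioxolane ring and C6 carries a hydrogen atom, with a triple bond C1-C6 between them.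

Now we read the right-hand side, `CC(=O)[C@:9]1(C)[N:4]=[N:3][CH:6]=[C:1]1C1OCCO1`. The new ring runs C9, N4, N3, C6, C1 and back to C9. Nothing has to break outright. C9-N4 drops to a single bond. C1-C6 is triple on the left and double on the right. N4 and N3 are joined by a double bond on both sides as drawn, and the formal charges are gone on the right.

We want to walk this from the reactant end toward the product end, and two conventions go on the board. For the energies, what follows is electronic energy at B3LYP-D3(BJ)/def2-SVP in the gas phase, with each barrier counted from the complex of the two partners, wherever nothing else is named. For the bonds, the bond orders are of Wiberg's kind, in the IAO basis.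

Our eyes go to C9-C1 and N3-C6, where the point at 3% of the stretch of the path in which the bonds change has an electronic energy at B3LYP-D3(BJ)/def2-SVP in the gas phase of 10.9 kcal/mol above the complex of the two partners, with 2.62 Å for C9-C1 (bond order 0.06), 2.53 Å for N3-C6 (0.07).

Where does the transition state lie? The transition state is reached at 35% of the stretch of the path in which the bonds change.

How far have the two forming bonds come there? The two forming bonds have made 28% of their change in bond order at the transition state, on average: by that measure (under 40% early, over 60% late) it is early; where it lies on the way, in per cent of the stretch, is another measure.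

How high is the transition state? The calculation arrives at a barrier of 18.7 kcal/mol above the complex of the two partners, in electronic energy at B3LYP-D3(BJ)/def2-SVP in the gas phase. Right beside it stands a barrier of 20.6 kcal/mol above the complex of the two partners, in electronic energy at ωB97M-V/def2-TZVP//B3LYP-D3(BJ)/def2-SVP in the gas phase.

In the computed transition state the reacting atoms form a ring of five atoms, and the arrangement is s-trans: the non-reacting carbonyl group on C9 has its oxygen on the side of its bond to C9 away from the double bond C9-N4. The path has a single stage.

We come back to C9-C1 and N3-C6, where the point at 35% of the stretch of the path in which the bonds change has an electronic energy at B3LYP-D3(BJ)/def2-SVP in the gas phase of 18.7 kcal/mol above the complex of the two partners, with 2.28 Å for C9-C1 (bond order 0.28), 2.20 Å for N3-C6 (0.31).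

The path goes on beyond the point at 35% of that stretch: the energy there is still 61.1 kcal/mol above the minimum at the product end of the path. For the whole step we have a reaction energy that comes to -42.4 kcal/mol between the minima at the two ends of the path, in electronic energy at B3LYP-D3(BJ)/def2-SVP in the gas phase.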